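Start at the far end of `CC[CH2:2][C:4]([NH:5][c:3]1sc(-c2ccccc2)cc1C(N)=O)=[O:6]`, case A: a propyl chain runs inward and ends at C2, which is bonded to the carbonyl carbon C4, with O6 on it. Then comes C4-N5, and N5 holds H5 and C3, a carbon of a thiophene ring. That ring carries a phenyl group on the other carbon beside its sulfur, and a primary amide on the ring carbon next to C3.

Energies and coordinates were produced by OrbMol v2, a neural network potential.

Now walk `Cc1cccc(-c2c(=O)[nH]c[c:11]([NH:7][C:8](=[O:10])[c:13]3ccc(Cl)cc3O)[cH:9]2)c1`, case B, from its methyl end: a methyl-bearing benzene ring joins a pyridone ring, and the pyridone carbon C11, with C9 as its neighbour, holds N7. N7 holds H7 and C8, and C8 holds O10 and C13, a carbon of a benzene ring with a hydroxyl group on the neighbouring carbon and chlorine opposite C13.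

The step, each time, is a turn about the carbon-nitrogen bond of an N-aryl amide.

At the moving part, the drawings share a lot: each nitrogen holds a hydrogen and a ring carbon, and each carbonyl carbon holds an oxygen. They part ways in the attachments: C4 carries a chain through C2 where C8 carries a ring through C13, and C3 belongs to a thiophene where C11 belongs to a pyridone.

Take case A first. C3 and H5 of case A trade places: C3 is on the side of O6 at the start, H5 at the end. At the start C4-N5 of case A is 1.37 Å, at the transition state 1.45 Å, at the end 1.39 Å. The group joined through C2-C4 of case A turns as well.

Gas-phase electronic energy is meant, counted from the starting form.

The path crosses a saddle point 18.6 kcal/mol above the start for case A.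

A single starting conformer stands behind each barrier.

The step of case A ends 7.9 kcal/mol above its start.

The potential stands in for ωB97M-V with def2-TZVPD.

On to the other drawing. C11 and H7 of case B trade places: C11 is on the side of O10 at the start, H7 at the end. At the transition state the torsion angle O10-C8-N7-H7 of case B comes to 66°; it is about -170° at the start and about 0° at the end. The torsion angle O10-C8-N7-C11 of case B goes from about -5° at the start to -57° at the transition state and to about -155° at the end. At the saddle point C11 and H7 of case B straddle the carbonyl plane and lean toward O10. C8-N7 of case B reads 1.45 Å at the saddle, against 1.36 Å at the start and 1.37 Å at the end. At the transition state the total of the bond angles around N7 of case B comes to about 330°; it is 358° at the start and 355° at the end. C8-O10 of case B is 1.23 Å at the start, 1.22 Å in the transition state and 1.23 Å at the end. C8-C13 of case B moves from 1.48 Å through 1.46 Å at the saddle to 1.48 Å. A turn about C11-N7 of case B comes with the motion. The twist about C11-N7 (zero when flat) of case B moves from about 85° through about 70° in the transition state to about 45°.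

This path crosses a 13.4 kcal/mol barrier for case B. The step of case B ends 1.6 kcal/mol above its start. That leaves 11.8 kcal/mol for the reverse step of case B.

Case B passes over a barrier 5.2 kcal/mol lower than that of case A.

Put both drawings side by side again: a propyl chain on C4, a substituted benzene ring on C8, and different rings on the nitrogens.

These molecules differ in more than the groups next to the axis.

Keep the limits of these notes in view, too.

A single way over the top was found in each molecule, and others may exist.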